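`CS[C:5]([O:1][CH2:7][C:9](c1ccc([N+](=O)[O-])cc1)=[CH2:3])=[S:2]`

The bond to make is S2-C3 and the bond to break is O1-C7, in the reaction `CS[C:5]([O:1][CH2:7][C:9](c1ccc([N+](=O)[O-])cc1)=[CH2:3])=[S:2]>>CS[C:5](=[O:1])[S:2][CH2:3][C:9](c1ccc([N+](=O)[O-])cc1)=[CH2:7]`. As drawn, from left to right, this step is a concerted [3,3] rearrangement of an O-allylic thiono compound to the S-allylic thiolo compound. The reactant is `[CH2:3]=[C:9]([CH2:7][O:1][C:5](=[S:2])SC)c1ccc([N+](=O)[O-])cc1`. C5 is the thiono carbon: it carries a double bond to S2, a single bond to O1 and a single bond to the sulfur of a methylthio group. O1 is bonded to the methylene carbon C7, which bears two hydrogens and is bonded to C9. C9 carries a double bond to the terminal methylene carbon C3 and also bears a phenyl ring with a nitro group para to it. The chain from S2 through C5, O1, C7 and C9 ends at C3, and these are the six reacting atoms. At the saddle point of the calculation they form a ring of six atoms in the chair form. The double bonds move in the same step. C5-O1 rises to a double bond and S2-C5 drops to a single bond. C7-C9 rises to a double bond and C9-C3 drops to a single bond. The product is `[CH2:7]=[C:9]([CH2:3][S:2][C:5](=[O:1])SC)c1ccc([N+](=O)[O-])cc1`: C5 is now a carbonyl carbon bearing S2 and the methylthio sulfur, S2 bears the methylene carbon C3, and C7 is the new terminal methylene. Barriers from the reactant at its lowest located minimum, in electronic energy, in the gas phase, on geometries optimised at B3LYP-D3(BJ)/def2-SVP. This step's barrier reads 24.5 kcal/mol at B3LYP-D3(BJ)/def2-SVP and 23.0 kcal/mol at B3LYP-D3(BJ)/def2-TZVP, a move by -1.5 kcal/mol. The class's own record, 201 steps computed alike: a median move of -1.4 kcal/mol, eight of ten from -2.1 kcal/mol to -0.8 kcal/mol: this step lies inside that span. What carries over to a next step computed alike is the barrier at B3LYP-D3(BJ)/def2-SVP plus the class's median, with an allowance of 0.7 kcal/mol, as an estimate of the barrier at B3LYP-D3(BJ)/def2-TZVP: in the class itself that held for eight of ten or more of the steps. Taken as it is, this step's barrier at B3LYP-D3(BJ)/def2-SVP misses the one at B3LYP-D3(BJ)/def2-TZVP by 1.5 kcal/mol; once the median is added the distance is 0.1 kcal/mol (the sum: 23.1 kcal/mol): within the allowance. This step belongs to the 201 steps counted.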